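The 4-fluorophenyl member: `Fc1ccc([C@H:6]2[CH:5]=[CH:8][S:3]2)cc1>>Fc1ccc(/[CH:6]=[CH:5]/[CH:8]=[S:3])cc1`
The 2-pyridyl member: `c1ccc([C@@H:6]2[CH:5]=[CH:8][S:3]2)nc1>>c1ccc(/[CH:6]=[CH:5]/[CH:8]=[S:3])nc1`

Each of the two reactions drawn here, read from left to right, is a four-electron ring opening of a 2H-thiete.

One thing differs between the two drawings: the aromatic ring on C6. The 4-fluorophenyl member has a benzene ring there with fluorine para to the link to C6; the 2-pyridyl member has a pyridine ring there, linked through the ring carbon next to the ring nitrogen. Everything else in the two reactants is alike. Each reactant is a four-membered ring of one sulfur and three carbons. Round the ring in both members: S3 is bonded to C8, C8 is double-bonded to C5, C5 is bonded to C6, and C6 is bonded to S3. C6 is the saturated ring carbon, carrying one hydrogen and the aromatic ring, and it is a stereocentre as drawn. In both reactions one bond breaks, S3-C6, and no bond forms. S3-C8 rises to a double bond, C5-C6 rises to a double bond, and C8-C5 drops to a single bond. The changed group sits directly on C6, an atom of the breaking bond. Each product is an open chain: the aromatic ring on C6, then C5, then C8, with S3 at the end as a thioaldehyde sulfur.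

The barriers are given in electronic energy, in the gas phase; each structure is the one optimised at B3LYP-D3(BJ)/def2-SVP, whatever the level of its energy; for either member a barrier is the height above the reactant at its lowest located minimum; two barriers that lie 1.0 kcal/mol or less apart count as too close to call. The barriers at B3LYP-D3(BJ)/def2-SVP are 14.0 kcal/mol for the 4-fluorophenyl member and 17.4 kcal/mol for the 2-pyridyl member; the 4-fluorophenyl member's is the lower by 3.4 kcal/mol. At B3LYP-D3(BJ)/def2-TZVP one finds a barrier of 13.7 kcal/mol for the 4-fluorophenyl member and of 17.4 kcal/mol for the 2-pyridyl member; the 4-fluorophenyl member's is the lower by 3.7 kcal/mol. Going from B3LYP-D3(BJ)/def2-SVP to B3LYP-D3(BJ)/def2-TZVP, the barrier of the 4-fluorophenyl member moves by -0.3 kcal/mol, that of the 2-pyridyl member by 0.0 kcal/mol; taken as the 2-pyridyl member's barrier less the 4-fluorophenyl member's, the gap is +3.4 kcal/mol at B3LYP-D3(BJ)/def2-SVP and +3.7 kcal/mol at B3LYP-D3(BJ)/def2-TZVP, a move of 0.3 kcal/mol. For the 114 pairs counted in this class, which 91 reactions make up, a single barrier moves by a median of 0.2 kcal/mol, the gap of a pair by a median of 0.3 kcal/mol, signs left aside; eight of ten gaps stay within 0.6 kcal/mol; among the 72 pairs with a called gap at B3LYP-D3(BJ)/def2-SVP the order is the same at B3LYP-D3(BJ)/def2-TZVP for 66, the other way round for none and too close to call for 6; the count takes in this pair too. With a further pair of the class in view, the gap at B3LYP-D3(BJ)/def2-TZVP is usually found within 0.6 kcal/mol of the gap at B3LYP-D3(BJ)/def2-SVP; a barrier by itself moves by 0.2 kcal/mol in the median, no further than a gap (0.3 kcal/mol); these numbers are on the change of level alone, not on how true either level is. Here the gap moves by 0.3 kcal/mol, which is within the allowance of 0.6 kcal/mol; and the order stands: the lower barrier is the 4-fluorophenyl member's at B3LYP-D3(BJ)/def2-SVP and at B3LYP-D3(BJ)/def2-TZVP.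

How often such an estimate holds was counted on some computed cases of the class; for further cases it may hold less often.

On the same geometries the more reliable ωB97M-V/def2-TZVP gives barriers of 24.8 kcal/mol for the 2-pyridyl member and 21.6 kcal/mol for the 4-fluorophenyl member.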